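Can you walk me through this rearrangement: how high is its barrier, and where on the path does the transition state lie?

Let us begin with the drawing, since a good deal can be read from it: `C/[C:3](=[CH:9]/N)[NH:2][C:4](=O)O>>[H]/[N:2]=[C:3](\C)[CH:9](N)[C:4](=O)O`. On the left, N2 carries one hydrogen and two carbons, C3 and C4. C4 is the carbon of a carboxyl group, with one doubly bonded oxygen and one hydroxyl oxygen. C3 bears a methyl group and is doubly bonded to C9. C9 bears an amino group and one hydrogen. Now compare the right side. N2 still has its hydrogen, and it is doubly bonded to C3. C3 still has its methyl group. C9 still has its amino group and its hydrogen, and it now also carries the carboxyl group, which has stayed whole and has only changed its point of attachment.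

So C4-C9 forms and N2-C4 breaks. N2-C3 rises to a double bond, and C3-C9 drops to a single bond. One bond forms and one breaks, and two others change order. The reacting atoms N2, C3, C9 and C4 make a ring of four atoms at the transition state.

What would someone with only these drawings expect? The forecaster reasoned that a shift through a ring of four atoms should be unfavourable for the orbitals, so that the barrier should be high. The forecaster thought that the enamine and the second amino group would make C9 strongly nucleophilic, which was a mistake: that amino group sits on C9, so it donates toward C3 and works against N2. C4 should be electrophilic with its two oxygens. On the forecaster's view of C9, this push and pull should moderate the barrier. The forecaster expected C9 to reach toward C4 before N2-C4 had lengthened much. The path should then run in two stages: C4-C9 forming with tetrahedral character building at C4, then N2-C4 breaking with the imine forming at N2. The forecaster concluded that the transition state should be central.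

Keep those ideas in mind, and let us now walk along the path with the calculation. Barriers are counted from the minimum at the reactant end of the path; unless something else is named they are given in electronic energy, in the gas phase, at B3LYP-D3(BJ)/def2-SVP. Charges are IAO charges and bond orders are Wiberg bond orders in the IAO basis.

What do C4-C9 and N2-C4 look like on the climb? At 24% of the stretch of the path in which the bonds change the electronic energy at B3LYP-D3(BJ)/def2-SVP in the gas phase is 45.7 kcal/mol above the minimum at the reactant end of the path, with C4-C9 at 2.52 Å (bond order 0.05), N2-C4 at 1.42 Å (1.01).

Where does the transition state lie? The transition state lies at 52% of the stretch of the path in which the bonds change. The climb comes out as a barrier of 67.8 kcal/mol in electronic energy above the minimum at the reactant end of the path at B3LYP-D3(BJ)/def2-SVP in the gas phase. Beside it stands a barrier of 66.7 kcal/mol in electronic energy above the minimum at the reactant end of the path at ωB97M-V/def2-TZVP//B3LYP-D3(BJ)/def2-SVP in the gas phase. On the height, the blind forecast of 36.0 kcal/mol for the barrier in electronic energy above the minimum at the reactant end of the path at B3LYP-D3(BJ)/def2-SVP in the gas phase was 31.8 kcal/mol too low.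

Next comes the place of the saddle point, judged by the bonds. The blind forecast that the transition state would be central does not hold: judged by how far the bond changes have come, the transition state is early. The forecast that the path would run in two stages does not hold: the path has a single stage.

Do the two bonds change in one movement or one after the other? Look at each bond in turn. C4-C9 reaches half of its change at 53% of the stretch of the path in which the bonds change. N2-C4 reaches half of its change at 69% of that stretch. The blind forecast that C4-C9 would change before N2-C4 along the path has the numbers leaning in its favour: they put C4-C9 ahead, though not by enough on every measure for a firm call.

Now look at C4-C9 and N2-C4 again, on the other side of the saddle point. At 75% of the stretch of the path in which the bonds change the electronic energy at B3LYP-D3(BJ)/def2-SVP in the gas phase is 53.3 kcal/mol above the minimum at the reactant end of the path, with C4-C9 at 1.66 Å (bond order 0.82), N2-C4 at 1.73 Å (0.47). The point at 75% of that stretch is not the path's end: its energy stands 39.4 kcal/mol above the minimum at the product end of the path. Finally comes a reaction energy of 13.9 kcal/mol in electronic energy between the minima at the two ends of the path at B3LYP-D3(BJ)/def2-SVP in the gas phase.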